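Start with what sits at the reacting atoms in `C1CCC[C:7](=[O+:2][O-:8])CC1.[OH2:9]>>C1CCC[C:7]([O:2][OH:8])([OH:9])CC1`: C7 carries two ring methylene groups and a double bond to O2, O2 bears a formal plus charge and is bonded on to O8, and O8 bears a formal minus charge. The step drawn here, read from left to right, is an addition of the O-H bond of a single water or alcohol molecule across a carbonyl oxide, computed in the gas phase. The molecule on the left is built on a seven-membered carbon ring, with a two-oxygen unit hanging off one ring carbon. Its partner is plain water, O9 with H9 and one further hydrogen. The right side holds a single molecule, a cycloheptane with a hydroxyl group and a hydroperoxide group on the same ring carbon. Two bonds form and one breaks. C7-O9 forms, which ties the water oxygen to the ring carbon. O8-H9 forms at the outer oxygen, and O9-H9 breaks, so H9 passes from O9 to O8. C7-O2 drops to a single bond. On the product side C7 has four single bonds, to two ring carbons, to O2 and to O9. O2 sits between C7 and O8, O8 ends in H9, and O9 carries the remaining hydrogen. The two formal charges of the left side are gone on the right. A reaction energy is the difference between the separate, relaxed molecules of the two sides; all energies are electronic energies in the gas phase; both levels are run on one set of geometries, from B3LYP-D3(BJ)/def2-SVP. For this step the calculation gives a reaction energy of -41.4 kcal/mol at M06-2X/def2-TZVP and of -39.8 kcal/mol at ωB97M-V/def2-TZVP; the shift is +1.6 kcal/mol. In this class, with 95 steps counted, the same change of level shifts the reaction energy by +1.6 kcal/mol in the median, by +0.5 kcal/mol to +2.2 kcal/mol in eight of ten; among those counted, this step lies inside that span. For a further step of this class, the reaction energy at ωB97M-V/def2-TZVP is estimated as the one at M06-2X/def2-TZVP plus 1.6 kcal/mol, with a margin of 1.1 kcal/mol, as far as that span reaches from the median; what the margin covers is the shift's spread among the counted steps, not the error of either level. On this step -41.4 kcal/mol plus 1.6 kcal/mol gives -39.8 kcal/mol, which is the value computed at ωB97M-V/def2-TZVP to the tenth.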